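`CC[N:6]=[N+:4]=[N-:7].CC[C:8](C)=[CH2:5]`

The one position that varies in this series is the group on N6 of the azide, and five groups are tried there: ethyl, methyl, vinyl, methoxymethyl and allyl. Each azide meets the same alkene, `C=C(C)CC`. What has to be known before any energy is worth asking for? The bonds, to start with.

Take the ethyl member: `CC[N:6]=[N+:4]=[N-:7].CC[C:8](C)=[CH2:5]>>CC[N:6]1[N:4]=[N:7][CH2:5][C@@:8]1(C)CC`. N6-C8 forms and N7-C5 forms, joining the two outer nitrogens of the azide to the two carbons of the double bond. In the same step C8-C5 drops to a single bond, and N6-N4 drops to a single bond. At the transition state the reacting atoms N6, N4, N7, C5 and C8 form a ring of five atoms, and all five members share this ring and these labels.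

What, then, really differs? Only the group on N6, and that group stands directly on a reacting atom. The ethyl member, `CC[N:6]=[N+:4]=[N-:7]`, and the methyl member, `C[N:6]=[N+:4]=[N-:7]`, carry saturated carbon and hydrogen alone. The methoxymethyl member, `COC[N:6]=[N+:4]=[N-:7]`, has an oxygen one carbon away from N6. The allyl member, `C=CC[N:6]=[N+:4]=[N-:7]`, has a carbon-carbon double bond one carbon away from N6. The vinyl member, `C=C[N:6]=[N+:4]=[N-:7]`, has its double bond directly on N6. Four groups reach N6 through a saturated carbon, and the vinyl group reaches it through a doubly bonded carbon.

Does a change on a reacting atom show in the height of the barrier, and how would anyone know? A convention comes first: barriers are counted from the separated molecules; unless something else is named they are given in electronic energy, in the gas phase, at ωB97M-V/def2-TZVP//B3LYP-D3(BJ)/def2-SVP. In rising order of the barrier in electronic energy above the separated molecules at ωB97M-V/def2-TZVP//B3LYP-D3(BJ)/def2-SVP in the gas phase: the vinyl member, 20.6 kcal/mol, and the methoxymethyl member, 20.8 kcal/mol, and the allyl member, 20.9 kcal/mol, and the ethyl member, 20.9 kcal/mol, and the methyl member, 20.9 kcal/mol, about the same. How wide is that spread, stated as one figure? The five members span a range of 0.3 kcal/mol between the lowest and the highest value of the barrier in electronic energy above the separated molecules at ωB97M-V/def2-TZVP//B3LYP-D3(BJ)/def2-SVP in the gas phase in the series. A second figure belongs beside it, and the calculation also has a range of 1.0 kcal/mol between the lowest and the highest value of the barrier in electronic energy above the separated molecules at B3LYP-D3(BJ)/def2-SVP in the gas phase in the series.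

Which other quantity changes from member to member? One at a time, and the reaction energy is the place to begin. The group with the double bond directly on N6 gives a reaction energy of -32.5 kcal/mol in electronic energy between the separate, relaxed molecules of the two sides at ωB97M-V/def2-TZVP//B3LYP-D3(BJ)/def2-SVP in the gas phase for the vinyl member. The group that bears oxygen comes with a reaction energy of -32.2 kcal/mol in electronic energy between the separate, relaxed molecules of the two sides at ωB97M-V/def2-TZVP//B3LYP-D3(BJ)/def2-SVP in the gas phase for the methoxymethyl member. The group with its double bond one carbon from N6 gives a reaction energy of -31.3 kcal/mol in electronic energy between the separate, relaxed molecules of the two sides at ωB97M-V/def2-TZVP//B3LYP-D3(BJ)/def2-SVP in the gas phase for the allyl member. The saturated groups remain, with a reaction energy of -31.3 kcal/mol in electronic energy between the separate, relaxed molecules of the two sides at ωB97M-V/def2-TZVP//B3LYP-D3(BJ)/def2-SVP in the gas phase for the methyl member. Beside that stands a reaction energy of -30.8 kcal/mol in electronic energy between the separate, relaxed molecules of the two sides at ωB97M-V/def2-TZVP//B3LYP-D3(BJ)/def2-SVP in the gas phase for the ethyl member.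

A distance next: how far apart are the atoms of one forming bond at the saddle point? The optimised structures have N6-C8 measuring 2.23 Å at the transition state of the vinyl member, N6-C8 measuring 2.23 Å at the transition state of the methoxymethyl member and N6-C8 measuring 2.20 Å at the transition state of the methyl member. The remaining two have N6-C8 measuring 2.20 Å at the transition state of the ethyl member and N6-C8 measuring 2.20 Å at the transition state of the allyl member.

A distance alone leaves open how far the bonding has come, and that needs a definition: the bond orders are of Wiberg's kind, in the IAO basis, at B3LYP-D3(BJ)/def2-SVP. On the place of the saddle point along the path, the transition state is early in all five members. What do the two forming bonds show one by one? N6-C8 has covered 29% of the way to its product bond order at the transition state of the vinyl member, and N7-C5 has covered 39% of the way to its product bond order. N6-C8 has covered 28% of the way to its product bond order at the transition state of the methoxymethyl member, and N7-C5 has covered 37% of the way to its product bond order. Averaging over the pair, the two forming bonds have made 33% of their change in bond order on average, and the two forming bonds have made 34% of their change in bond order on average at the transition state of the vinyl member.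

One question is left: how evenly do the bonds change in each member? The calculation has a synchronicity of 0.85 at the transition state of the vinyl member, a synchronicity of 0.87 at the transition state of the methoxymethyl member and a synchronicity of 0.88 at the transition state of the allyl member. For the saturated groups it has a synchronicity of 0.89 at the transition state of the methyl member and a synchronicity of 0.89 at the transition state of the ethyl member.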